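This case concerns the ring ester `COC(OC)[C@@:8]1(C)[CH2:4][O:5][C:7]1=O`, whose four-membered ring holds three carbons and one oxygen. C8 bears a methyl group and a dimethoxymethyl group. C4 is an unsubstituted methylene carbon joined to O5, and C7 is the carbonyl carbon, joined to O5 and C8. The step under discussion is `COC(OC)[C@@:8]1(C)[CH2:4][O:5][C:7]1=O>>COC(OC)[C:8](C)=[C:7]=O.[CH2:4]=[O:5]`. The step drawn here, read from left to right, is a [2+2] cycloreversion of a beta-lactone to a ketene and a carbonyl compound. In the same step C8-C4 and O5-C7 break. C8-C7 and C4-O5 each rise to a double bond.

From the structures one would expect opening the four-membered ring to repay some of the cost. The forecaster reasoned that the two breaking bonds carried no strong weakening substituents. The forecaster judged that the methyl and dimethoxymethyl groups on C8 would offer some help as C8-C4 stretched. The forecaster concluded that turning the ester carbonyl into a ketene and the ring methylene into formaldehyde would be costly. The forecaster expected the products to lie above the reactant, since two weak pi bonds would replace two single bonds.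

For everything quantitative below, the level is ωB97M-V/def2-TZVP//B3LYP-D3(BJ)/def2-SVP in the gas phase and the energies are given in electronic energy, unless something else is named; a barrier is counted from the reactant at its lowest located minimum. The calculation finds a barrier in electronic energy above the reactant at its lowest located minimum at ωB97M-V/def2-TZVP//B3LYP-D3(BJ)/def2-SVP in the gas phase that comes to 63.5 kcal/mol. The blind forecast of 56.0 kcal/mol for the barrier in electronic energy above the reactant at its lowest located minimum at ωB97M-V/def2-TZVP//B3LYP-D3(BJ)/def2-SVP in the gas phase came out 7.5 kcal/mol too low.

The first refinement is the zero-point term, which leaves a barrier in electronic energy with zero-point energy above the reactant at its lowest located minimum at ωB97M-V/def2-TZVP//B3LYP-D3(BJ)/def2-SVP in the gas phase that comes to 60.0 kcal/mol. Going from electronic energy to electronic energy with zero-point energy at B3LYP-D3(BJ)/def2-SVP in the gas phase lowers the barrier, counted from the reactant at its lowest located minimum, by 3.5 kcal/mol. The enthalpy of activation is the difference in heat content between the saddle point and the reactant: electronic energy plus zero-point and thermal energy plus the pressure-volume term. On this footing the step has a barrier in enthalpy above the reactant at its lowest located minimum at ωB97M-V/def2-TZVP//B3LYP-D3(BJ)/def2-SVP in the gas phase that comes to 60.5 kcal/mol. Going from electronic energy to enthalpy at B3LYP-D3(BJ)/def2-SVP in the gas phase lowers the barrier, counted from the reactant at its lowest located minimum, by 3.0 kcal/mol. The harmonic treatment then yields a barrier in free energy (harmonic, 1 atm) above the reactant at its lowest located minimum at ωB97M-V/def2-TZVP//B3LYP-D3(BJ)/def2-SVP in the gas phase that comes to 59.4 kcal/mol. Moving the standard state leaves a barrier in free energy (harmonic, 1 M) above the reactant at its lowest located minimum at ωB97M-V/def2-TZVP//B3LYP-D3(BJ)/def2-SVP in the gas phase that comes to 59.4 kcal/mol. The low modes are the remaining choice, and their treatment brings a barrier in free energy (low modes after Grimme, 1 atm) above the reactant at its lowest located minimum at ωB97M-V/def2-TZVP//B3LYP-D3(BJ)/def2-SVP in the gas phase that comes to 59.5 kcal/mol. With both choices applied, the calculation arrives at a barrier in free energy (low modes after Grimme, 1 M) above the reactant at its lowest located minimum at ωB97M-V/def2-TZVP//B3LYP-D3(BJ)/def2-SVP in the gas phase that comes to 59.5 kcal/mol. Going from electronic energy to free energy (low modes after Grimme, 1 M) at B3LYP-D3(BJ)/def2-SVP in the gas phase lowers the barrier, counted from the reactant at its lowest located minimum, by 3.9 kcal/mol.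

Fixed structures allow a second comparison, one of method alone. Keeping the structures of the saddle point and of the minima on both sides as B3LYP-D3(BJ)/def2-SVP gave them, the barrier in electronic energy above the reactant at its lowest located minimum in the gas phase is 59.3 kcal/mol at B3LYP-D3(BJ)/def2-SVP, 59.2 kcal/mol at B3LYP/6-31G(d), 65.4 kcal/mol at PBE0-D3(BJ)/def2-SVP, 64.9 kcal/mol at ωB97X-D/def2-TZVP and 63.5 kcal/mol at ωB97M-V/def2-TZVP. The reference for the next shifts is the method that supplied the geometries. First, set against B3LYP-D3(BJ)/def2-SVP, B3LYP/6-31G(d)//B3LYP-D3(BJ)/def2-SVP moves the barrier, counted from the reactant at its lowest located minimum, by 0.1 kcal/mol, which counts as about the same, both in electronic energy in the gas phase. Next, set against B3LYP-D3(BJ)/def2-SVP, PBE0-D3(BJ)/def2-SVP//B3LYP-D3(BJ)/def2-SVP raises the barrier, counted from the reactant at its lowest located minimum, by 6.2 kcal/mol, both in electronic energy in the gas phase. Last, set against B3LYP-D3(BJ)/def2-SVP, ωB97X-D/def2-TZVP//B3LYP-D3(BJ)/def2-SVP raises the barrier, counted from the reactant at its lowest located minimum, by 5.6 kcal/mol, both in electronic energy in the gas phase.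

There remains the question of where the step leads. The calculation assigns it a 35.0 kcal/mol reaction energy in electronic energy between the minima at the two ends of the path at ωB97M-V/def2-TZVP//B3LYP-D3(BJ)/def2-SVP in the gas phase. A companion figure is a 32.3 kcal/mol reaction energy in electronic energy between the minima at the two ends of the path at B3LYP-D3(BJ)/def2-SVP in the gas phase. The third entry is a 41.3 kcal/mol reaction energy in electronic energy between the separate, relaxed molecules of the two sides at ωB97M-V/def2-TZVP//B3LYP-D3(BJ)/def2-SVP in the gas phase. The blind forecast of 21.0 kcal/mol for the reaction energy in electronic energy between the separate, relaxed molecules of the two sides at ωB97M-V/def2-TZVP//B3LYP-D3(BJ)/def2-SVP in the gas phase came out 20.3 kcal/mol too low.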